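I start with the drawing: `O=[C:9]=[CH:7]/[CH:5]=[C:1](/c1ncco1)[CH:2]=[CH2:4]>>O=[C:9]1[CH2:4][CH:2]=[C:1](c2ncco2)[CH:5]=[CH:7]1`. C9 is the ketene carbon, double-bonded to oxygen and to C7. C7 carries one hydrogen and is joined to C5. C5 is double-bonded to C1. C1 bears a five-membered ring with one nitrogen and one oxygen, attached through the carbon between those two heteroatoms. C1 also bears the vinyl group, made of C2 and C4. C4 is the methylene end. So a chain of six carbons runs from C9 through C7, C5, C1 and C2 to C4, and its two ends are the atoms that join.

I write down the changes. C9-C4 forms. C7-C5 rises to a double bond. C1-C2 rises to a double bond. C9-C7 drops to a single bond. C5-C1 drops to a single bond. C2-C4 drops to a single bond. The drawn product has a six-membered carbon ring.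

As drawn, from left to right, this step is a six-electron ring closure of a dienylketene to a cyclohexa-2,4-dienone.

How high is the saddle point above the reactant? What happens to that number when I change the kind of energy? Where does the step end?

I fix my terms now. The level is ωB97M-V/def2-TZVP//B3LYP-D3(BJ)/def2-SVP in the gas phase and the energies are given in electronic energy, unless something else is named; a barrier is counted from the minimum at the reactant end of the path.

I take the bare electronic energy as my starting number. The closure carries a 9.8 kcal/mol barrier in electronic energy above the minimum at the reactant end of the path at ωB97M-V/def2-TZVP//B3LYP-D3(BJ)/def2-SVP in the gas phase.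

I put in zero-point energy. Here the calculation has a 9.7 kcal/mol barrier in electronic energy with zero-point energy above the minimum at the reactant end of the path at ωB97M-V/def2-TZVP//B3LYP-D3(BJ)/def2-SVP in the gas phase. Going from electronic energy to electronic energy with zero-point energy at B3LYP-D3(BJ)/def2-SVP in the gas phase moves the barrier, counted from the minimum at the reactant end of the path, by 0.1 kcal/mol, which counts as about the same.

Enthalpy is my next stop. For the same saddle point I write an 8.9 kcal/mol barrier in enthalpy above the minimum at the reactant end of the path at ωB97M-V/def2-TZVP//B3LYP-D3(BJ)/def2-SVP in the gas phase. Going from electronic energy to enthalpy at B3LYP-D3(BJ)/def2-SVP in the gas phase moves the barrier, counted from the minimum at the reactant end of the path, by 0.8 kcal/mol, which counts as about the same.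

Now free energy, with every mode harmonic. I note a 10.8 kcal/mol barrier in free energy (harmonic, 1 atm) above the minimum at the reactant end of the path at ωB97M-V/def2-TZVP//B3LYP-D3(BJ)/def2-SVP in the gas phase.

I change the treatment of the low modes. That leaves me with a 10.5 kcal/mol barrier in free energy (low modes after Grimme, 1 atm) above the minimum at the reactant end of the path at ωB97M-V/def2-TZVP//B3LYP-D3(BJ)/def2-SVP in the gas phase. Going from electronic energy to free energy (low modes after Grimme, 1 atm) at B3LYP-D3(BJ)/def2-SVP in the gas phase moves the barrier, counted from the minimum at the reactant end of the path, by 0.8 kcal/mol, which counts as about the same.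

A last choice stands open, the standard state. A standard state is the fixed concentration or pressure at which every species is taken to stand when its free energy is quoted. I switch the reference from pressure to concentration. The harmonic treatment then has a 10.8 kcal/mol barrier in free energy (harmonic, 1 M) above the minimum at the reactant end of the path at ωB97M-V/def2-TZVP//B3LYP-D3(BJ)/def2-SVP in the gas phase. With the low modes after Grimme I have a 10.5 kcal/mol barrier in free energy (low modes after Grimme, 1 M) above the minimum at the reactant end of the path at ωB97M-V/def2-TZVP//B3LYP-D3(BJ)/def2-SVP in the gas phase. Going from electronic energy to free energy (low modes after Grimme, 1 M) at B3LYP-D3(BJ)/def2-SVP in the gas phase moves the barrier, counted from the minimum at the reactant end of the path, by 0.8 kcal/mol, which counts as about the same.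

Now the other end of the path, the six-membered ring. The closure shows a -27.9 kcal/mol reaction energy in electronic energy between the minima at the two ends of the path at B3LYP-D3(BJ)/def2-SVP in the gas phase. The closure has a -28.4 kcal/mol reaction energy in electronic energy between the minima at the two ends of the path at ωB97M-V/def2-TZVP//B3LYP-D3(BJ)/def2-SVP in the gas phase.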